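The groups at the reacting atoms can be read straight off the drawing: `C[Si](C)(C)/[CH:1]=[CH:5]\[CH2:7][B:8](C)C>>C[Si](C)(C)[C@@H:1]([B:8](C)C)[CH:5]=[CH2:7]`. As drawn, from left to right, this step is a 1,3-borotropic shift of an allylboron compound. The reactant is an open chain of three carbons. C1 carries one hydrogen and a silicon bearing three methyl groups. C5 carries one hydrogen and is joined to C1 by the double bond. C7 is a methylene carbon that carries the boron, B8, and B8 bears two methyl groups as well. The silicon and the boron therefore sit at opposite ends of the three-carbon chain, and C5 stands between them with nothing on it but its hydrogen. Across the double bond, the silicon on C1 and the methylene carbon C7 on C5 are drawn cis. The boron has three bonds, all of them to carbon, and no atom carries a formal charge. Neither molecule holds a ring.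

The changes all lie among C1, C5, C7 and B8. The boron exchanges one carbon partner for another: the B8-C1 bond forms and the B8-C7 bond breaks. The chain of three carbons stays intact, while C5-C1 drops to a single bond and C7-C5 rises to a double bond. The silicon stays on C1, and the two methyl groups stay on the boron. In the product, `[CH2:7]=[CH:5][C@H:1]([B:8](C)C)[Si](C)(C)C`, C1 now bears silicon, boron, hydrogen and a vinyl group made of C5 and C7. These are four different groups, and C1 is a stereocentre, drawn with one configuration.

Barriers from the reactant at its lowest located minimum, in electronic energy, in the gas phase, on geometries optimised at B3LYP-D3(BJ)/def2-SVP. -2.4 kcal/mol: by so much this step's barrier moves from B3LYP-D3(BJ)/def2-SVP, 15.4 kcal/mol, to ωB97M-V/def2-TZVP, 13.0 kcal/mol. Its class, 87 steps computed alike, has a median of -1.5 kcal/mol for that change, with eight of ten from -2.9 kcal/mol to -0.6 kcal/mol: this step lies inside that span. In eight of ten or more of these steps the class's median, added to the barrier at B3LYP-D3(BJ)/def2-SVP, gave the barrier at ωB97M-V/def2-TZVP to within 1.4 kcal/mol: on a next step of the class computed alike allow for that much. On this step itself 15.4 kcal/mol with the median added gives 13.9 kcal/mol, 0.9 kcal/mol from the 13.0 kcal/mol at ωB97M-V/def2-TZVP: within that allowance; without the median added the miss is 2.4 kcal/mol; this step is one of the 87 steps counted.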